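`C[C:1](=[O:4])[C:6](C(F)F)=[C:3]=[O:10].C[C:2]#[CH:5]>>C[c:1]1[o:4][c:2](C)[cH:5][c:3](=[O:10])[c:6]1C(F)F`

`C[C:1](=[O:4])[C:6](C(F)F)=[C:3]=[O:10].CO[C:2]#[CH:5]>>CO[c:2]1[o:4][c:1](C)[c:6](C(F)F)[c:3](=[O:10])[cH:5]1`

One class holds both reactions shown: taken from left to right as drawn, either one is a [4+2] cycloaddition of an alpha-oxoketene with an alkyne to a 4H-pyran-4-one.

Both the methyl member and the methoxy member start from the same alpha-oxoketene: C1 carries a methyl group and a double bond to O4, and is joined to C6, which carries the difluoromethyl group and a double bond to the ketene carbon C3, itself double-bonded to O10. On the left-hand side of each reaction this molecule stands beside a terminal alkyne, with a triple bond between C2 and C5 and a hydrogen on C5. On the right-hand side of each stands one molecule, a six-membered ring that runs O4, C2, C5, C3, C6, C1 and back to O4, with O10 outside the ring on C3. Two bonds form, the same in both reactions: O4-C2 and C3-C5. No pair of atoms loses its bond outright. O4-C1 drops to a single bond, C6-C3 drops to a single bond, C1-C6 rises to a double bond, and C2-C5 is a double bond on the right-hand side. The one changed group is on C2: a methyl group in the methyl member, and a methoxy group, bound through its oxygen, in the methoxy member. On both sides it stands directly on C2, an atom whose bonds change, and on the right-hand side C2 is next to the ring oxygen O4.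

The reaction energies compared are electronic ones, from the single level B3LYP-D3(BJ)/def2-SVP; lower means more negative or less positive, and a lower member is named only where the two differ by more than 1.0 kcal/mol; the four numbers rest on the structures optimised in the gas phase; both reaction energies are defined alike: the difference between the separate, relaxed molecules of the two sides, with the left-hand side subtracted.

In the gas phase the methyl member shows a reaction energy of -66.6 kcal/mol, the methoxy member one of -78.8 kcal/mol; the difference comes to 12.2 kcal/mol, and the lower value belongs to the methoxy member.

The methyl member's reaction energy in a conductor-like polarizable continuum model of acetonitrile amounts to -65.5 kcal/mol, the methoxy member's to -77.9 kcal/mol; the two differ by 12.4 kcal/mol, with the methoxy member the lower.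

The difference, the methoxy member's reaction energy less the methyl member's, is itself a reaction energy: that of a formal exchange, the methoxy member's reaction run forwards and the methyl member's run backwards.

Between the gas phase and the conductor-like model of acetonitrile the shifts in reaction energy are +1.1 kcal/mol for the methyl member, +0.9 kcal/mol for the methoxy member; the difference reads -12.2 kcal/mol in the gas phase and -12.4 kcal/mol in the conductor-like model of acetonitrile and so changes by 0.2 kcal/mol.

In this class, where 333 pairs of 229 reactions are counted, the median sizes are 0.9 kcal/mol for the shift of a reaction energy and 0.4 kcal/mol for the change of a difference; in eight pairs out of ten the change stays at 1.1 kcal/mol or less; 217 pairs can be ranked in the gas phase, and in the conductor-like model of acetonitrile the ranking is unchanged in 196, reversed in 1 and lost, as too close, in 20; that count includes this pair.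

Looking ahead to the next pair of this class, the difference in the gas phase serves as the estimate in the conductor-like model of acetonitrile, to within 1.1 kcal/mol eight times out of ten; the ranking is kept in 196 of 217 ranked pairs; for a single reaction energy the median shift is 0.9 kcal/mol, two times the difference's 0.4 kcal/mol or more; the 1.1 kcal/mol reflects how the differences scatter, not how accurate the continuum model is.

This pair: a change of 0.2 kcal/mol in the difference, within the 1.1 kcal/mol that covers eight pairs in ten; the methoxy member stays the lower member, in the gas phase and in the conductor-like model of acetonitrile.

How often such an estimate holds was counted on some computed cases of the class; for further cases it may hold less often.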